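The groups at the reacting atoms, as drawn: `C/[N:2]=[CH:1]/[CH:5]=[CH:7]\[O:9][C:4](=O)c1ccc(Br)cc1>>C[N:2](/[CH:1]=[CH:5]\[CH:7]=[O:9])[C:4](=O)c1ccc(Br)cc1`. N2 carries a methyl group and is doubly bonded to C1. At the other end of the chain, O9 stands on C7 and is singly bonded to C4, the carbonyl carbon of a para-bromobenzoyl group. The step drawn here, read from left to right, is a 1,5-shift of an acyl group from oxygen to nitrogen.

The reactant is an open chain of five atoms, N2, C1, C5, C7 and O9, and its bonds alternate: N2-C1 is double, C1-C5 single, C5-C7 double, C7-O9 single. The imine nitrogen and the enol ester oxygen therefore stand at the two ends of one conjugated chain. C1, C5 and C7 each bear one hydrogen and nothing else beyond their chain neighbours. Both structures are neutral, with no formal charge on any atom. On both sides of the arrow, C4 keeps its own carbonyl oxygen and its bond to the six-membered ring, with bromine para to that bond, and N2 keeps its methyl group.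

At C4, one bond forms and one breaks: N2-C4 forms, and O9-C4 breaks. Along the chain, N2-C1 drops to a single bond, C1-C5 rises to a double bond, C5-C7 drops to a single bond, and C7-O9 rises to a double bond. New in the product are an amide nitrogen, N2, bearing the methyl group, C1 and C4 through three single bonds, and an aldehyde group made of C7 and O9.

Both barriers are electronic energies in the gas phase, counted from the reactant at its lowest located minimum, on geometries from B3LYP-D3(BJ)/def2-SVP. The barrier of this step: 12.6 kcal/mol at B3LYP-D3(BJ)/def2-SVP; 14.8 kcal/mol at B3LYP-D3(BJ)/def2-TZVP; the move, +2.2 kcal/mol. Of its class 64 steps are computed alike: for them that move has a median of +1.7 kcal/mol, and eight of ten lie between +0.7 kcal/mol and +2.5 kcal/mol: this step lies inside that span. For a next step of this class computed alike: add the class's median to the barrier at B3LYP-D3(BJ)/def2-SVP and allow for 1.0 kcal/mol: so near the sum came to the barrier at B3LYP-D3(BJ)/def2-TZVP in eight of ten or more of these steps. This step's own sum, 14.3 kcal/mol, misses its barrier at B3LYP-D3(BJ)/def2-TZVP by 0.5 kcal/mol: within the allowance.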